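On the left of `O=[C:8]1[O:9][CH2:5][C@H:2]1c1ccncc1>>O=[C:8]=[O:9].c1cc([CH:2]=[CH2:5])ccn1`, C2 carries a pyridine ring and one hydrogen, C5 carries two hydrogens, and C8 carries a carbonyl oxygen. The step drawn here, read from left to right, is a loss of carbon dioxide from a beta-lactone ([2+2] cycloreversion to an alkene). The reactant `O=[C:8]1[O:9][CH2:5][C@H:2]1c1ccncc1` is one neutral molecule with a four-membered ring, and the ring atoms run in the order C2, C5, O9, C8. C2 is the one stereocentre of the reactant, drawn with a defined configuration, and it is bonded to C5, C8, its hydrogen and the pyridine ring. That ring is joined to C2 through the ring carbon across from the ring nitrogen. C5 is a methylene carbon between C2 and O9. C8 is the carbonyl carbon, with a double bond to the exocyclic oxygen and single bonds to O9 and C2. O9 is the ring oxygen, bonded to C5 and C8. Two bonds of the ring break: C2-C8, between the carbon bearing the pyridine ring and the carbonyl carbon, and C5-O9, between the methylene carbon and the ring oxygen. The other two ring bonds change their order: C2-C5 rises to a double bond, and O9-C8 rises to a double bond. The double bond from C8 to the exocyclic oxygen stands on both sides of the reaction. Two molecules stand on the right: `O=[C:8]=[O:9]`, in which C8 bears two double bonds to oxygen, one of them to O9, and `[CH2:5]=[CH:2]c1ccncc1`, in which C2 and C5 form the new alkene, with a methylene end at C5. Geometries from B3LYP-D3(BJ)/def2-SVP; on them electronic energies in the gas phase, barriers from the reactant at its lowest located minimum. This step's barrier reads 37.9 kcal/mol at B3LYP-D3(BJ)/def2-SVP and 42.1 kcal/mol at ωB97M-V/def2-TZVP, a move by +4.2 kcal/mol. The class's own record, 166 steps computed alike: a median move of +6.4 kcal/mol, eight of ten from +4.3 kcal/mol to +8.0 kcal/mol: this step lies under the lower end of that span. For a next step of this class computed alike: add the class's median to the barrier at B3LYP-D3(BJ)/def2-SVP and allow for 2.1 kcal/mol: so near the sum came to the barrier at ωB97M-V/def2-TZVP in eight of ten or more of these steps. On this step itself 37.9 kcal/mol with the median added gives 44.3 kcal/mol, 2.2 kcal/mol from the 42.1 kcal/mol at ωB97M-V/def2-TZVP: outside that allowance.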